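A: Look at the drawing first: `n1c(N2CCN(CC2)C)oc2c(c[c:2]([Cl:4])cc21)CC.[n-:8]1cccn1>>CCc1c2c(nc(N3CCN(C)CC3)o2)c[c:2](-[n:8]2nccc2)c1.[Cl-:4]`. C2 sits in the six-membered carbon ring and bears Cl4. Each ring neighbour of C2 carries a hydrogen. One neighbour links C2 to the carbon with the ethyl group; the other links it to the fusion carbon bonded to the nitrogen of the five-membered ring. That ring holds one oxygen and one nitrogen, and its third carbon position, between those two atoms, carries a six-membered ring with two nitrogens, one of them methylated.

B: And the other partner?

A: N8 is the negatively charged nitrogen of the pyrazolide, with a second nitrogen as its ring neighbour.

B: Which bonds change?

A: C2-N8 forms and C2-Cl4 breaks. The drawing shows an attack by an anion at a halogen-bearing aromatic carbon.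

B: How high is the barrier? And is it one number, or does it depend on the kind of energy and on the zero of the count?

A: For the numbers here, barriers start from the separate molecules, in gas-phase electronic energy, if nothing else is said. OrbMol v2 (a neural network potential) yielded both geometries and energies. The step has a barrier of 14.3 kcal/mol in electronic energy above the separated molecules. The barrier is that of one starting conformer.

B: What happens with free energy?

A: In the treatment after Grimme, each vibration's entropy lies between that of a harmonic oscillator and that of a free rotor, the softer vibrations lying nearer the rotor, while zero-point energy and enthalpy stay harmonic. With that treatment this step shows a barrier of 27.2 kcal/mol in free energy (low modes treated after Grimme, 298 K, 1 atm) above the isolated molecules. Put as a shift, on the scale of free energy, the barrier counted from the separate molecules is 12.9 kcal/mol above its value in electronic energy.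

B: Is there a second zero for the count, given that two partners meet here?

A: There is, and it gives a barrier of 37.2 kcal/mol in electronic energy above the complex of the two partners. The free-energy counterpart is a barrier of 36.2 kcal/mol in free energy above the two partners' complex. From the partners' complex the electronic barrier is 22.9 kcal/mol higher than from the separate molecules.

B: Where does the step lead?

A: The step shows a -23.4 kcal/mol reaction energy in electronic energy from the first minimum to the last, with the products together as one complex (a count from the complex of the reactants, not from the separate molecules). The potential aims to copy ωB97M-V with def2-TZVPD. To agree with DFT on like steps, the energy of the saddle point was lowered by three tenths of a kcal/mol.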